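The labelled reaction is `[CH:9]#[N+:4][CH2-:5].CC(=O)OC[C:6]1=[CH:7]CCC1>>CC(=O)OC[C@@:6]12CCC[C@@H:7]1[CH2:5][N:4]=[CH:9]2`. As drawn, from left to right, this step is a 1,3-dipolar cycloaddition of a nitrile ylide to an alkene. In the nitrile ylide `[CH:9]#[N+:4][CH2-:5]`, C9 carries one hydrogen and a triple bond to N4, N4 carries the formal positive charge, and C5 is a methylene end with the formal negative charge. The alkene `CC(=O)OC[C:6]1=[CH:7]CCC1` is a cyclopentene whose double bond lies between C6 and C7. C6 carries the acetoxymethyl group, a methylene linked through oxygen to an acetyl group, and has no hydrogen; C7 carries one hydrogen. Two bonds form: C9-C6 joins the hydrogen-bearing end of the ylide to the substituted alkene carbon, and C5-C7 joins the methylene end to the other alkene carbon. C6-C7 drops to a single bond. The product `CC(=O)OC[C@@:6]12CCC[C@@H:7]1[CH2:5][N:4]=[CH:9]2` contains a five-membered ring of C6, C7, C5, N4 and C9, fused to the carbocycle, with a carbon-nitrogen double bond in place of the triple bond and with formal charges gone. C6 bears four carbon neighbours in the product. C6 and C7, the two atoms shared by the rings, are drawn as stereocentres. One level serves throughout, B3LYP-D3(BJ)/def2-SVP, and the energies are electronic; a barrier is counted from the separated molecules; every structure stays as optimised in the gas phase; a solvent model changes the energy alone. This step has a barrier of 4.3 kcal/mol in the gas phase and one of 7.2 kcal/mol in a conductor-like polarizable continuum model of acetonitrile; that makes a shift of +2.9 kcal/mol. In the class as counted, 166 steps, the barrier shifts by a median of +1.8 kcal/mol, in eight of ten steps by +0.8 kcal/mol to +2.7 kcal/mol; this step is one of the counted; it lies above that span. For a further step that belongs to this class, add 1.8 kcal/mol to the value in the gas phase, and the result estimates that step's barrier in the conductor-like model of acetonitrile; the margin on that is 1.0 kcal/mol (so far does the span reach from its median); what the margin covers is the shift's spread among the counted steps, not a model's error; more than half of the median shift is margin here (1.0 kcal/mol of 1.8 kcal/mol): the direction carries to a further step, the size much less so. Worked through for this step, 4.3 kcal/mol plus 1.8 kcal/mol equals 6.1 kcal/mol, and the calculation in the conductor-like model of acetonitrile has 7.2 kcal/mol, so that 1.1 kcal/mol lies between the two, outside the margin; had nothing been added, 2.9 kcal/mol would lie between the two.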